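How far along its path does the saddle point of the step `COC(=O)C[C:6]1=[CH:5][C@@:8](C)([C:7](=O)OC)[CH:2]=[CH:4]1>>COC(=O)C[C:6]1=[CH:4][C@H:2]([C:7](=O)OC)[C:8](C)=[CH:5]1` lie, how does that go with the reaction energy inside the class of the step and from class to class, and does this step go with its class?

The bond to be made is C7-C2, and the bond to be broken is C7-C8. The step drawn here, read from left to right, is a [1,5]-sigmatropic shift of an acyl group around a cyclopentadiene ring.

The reactant has a ring of five carbons: C6, C5, C8, C2 and C4. C8 is its one saturated ring atom. C8 carries a methyl group and an ester group, bears no hydrogen, and is a stereocentre as drawn. C7 is the carbonyl carbon of that ester group; it holds a doubly bonded oxygen and a methoxy group, and both stay on it from one side of the arrow to the other. C2 is a ring neighbour of C8, carries one hydrogen and is drawn doubly bonded to C4, which also carries one hydrogen. C5 is the other ring neighbour of C8, carries one hydrogen and is drawn doubly bonded to C6. C6 stands between C4 and C5 and carries a methylene group, which bears a second ester group. This side chain is drawn alike on both sides of the arrow.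

In the product, C7 is bonded to C2, and the ring still has five carbons. C2 keeps its hydrogen, is now the saturated ring atom and is the stereocentre as drawn. C8 keeps its methyl group and no longer carries the ester group. C8-C5 rises to a double bond, and C4-C6 rises to a double bond. C2-C4 drops to a single bond, and C6-C5 drops to a single bond. Reactant and product are isomers, and the reacting atoms are C7, which moves with its oxygen and methoxy group, and the ring neighbours C8 and C2, which bear the methyl group and the hydrogen respectively.

How far a bond has come means the share that it has made of its change in Wiberg bond order between the path's two ends; energies are electronic, at B3LYP-D3(BJ)/def2-SVP, in the gas phase, counted from the minimum at the reactant end of the path. The step has a barrier of 26.5 kcal/mol and a reaction energy of -3.4 kcal/mol. The saddle point in numbers: C7-C2 1.85 Å (bond order 0.46) and C7-C8 1.88 Å (bond order 0.43). There the two forming and breaking bonds have come 51% of their way on the mean; in its class, 184 steps computed alike, the median is 49% and eight of ten lie between 48% and 52%: this step lies at the upper edge of that span, within a point of its end. Of these steps the half with a reaction energy of -2.7 kcal/mol or under has its saddle points at a median of 49%, the other half at 50%: within a point of each other: in this class the two halves do not part; this step is of the half with the lower reaction energies. Three classes, computed alike and ordered by their median reaction energies, each with that median and, behind it, the median of how far the bonds have come at its saddle points: an allylboration of an aldehyde, 88 steps: -35.9 kcal/mol, 38%; a haloboration of an alkyne, boron and the halogen adding to one side over four centres, 35 steps: -12.2 kcal/mol, 41%; this step's class, 184 steps: -2.7 kcal/mol, 49%. On a next step of this step's class allow for 3 points to either side of the class's median: eight of ten or more of its steps lie within that.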